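`C=C[N:6]=[N+:5]=[N-:3].c1cc(C[C:1]#[CH:7])co1>>C=C[n:6]1[n:5][n:3][cH:7][c:1]1Cc1ccoc1`

`C=C[N:6]=[N+:5]=[N-:3].COC(=O)CC[C:1]#[CH:7]>>C=C[n:6]1[n:5][n:3][cH:7][c:1]1CCC(=O)OC`

The two reactions drawn here belong to one class: read from left to right, each is a 1,3-dipolar cycloaddition of an azide to an alkyne.

Both reactions start from the same azide, a chain of three nitrogens, N6, N5 and N3, with a vinyl group on N6. As drawn, N5 carries a formal positive charge and N3 a formal negative charge. The partner in both is a terminal alkyne: C7 bears a hydrogen, and C1 bears a methylene carbon. The same two bonds form in both reactions: N6-C1 and N3-C7. No bond breaks as drawn: C1-C7 and N5-N3 each remain a connection between the same two atoms, now as bonds of the new ring. The one group changed stands on the methylene carbon. In the 3-furyl member it is a 3-furyl group, a five-membered ring of four carbons and one oxygen, joined through a ring carbon that is not bonded to the oxygen. In the (methoxycarbonyl)methyl member it is a (methoxycarbonyl)methyl group, a methylene carbon bearing a methyl ester. This group thus sits one carbon away from C1, on the atom next to a reacting atom. Each product is a triazole, a five-membered ring of three nitrogens and two carbons. The vinyl group remains on N6, C7 keeps its hydrogen, and C1 carries the methylene carbon with the changed group.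

Both kinds of energy are asked on one set of geometries, optimised at B3LYP-D3(BJ)/def2-SVP, with the harmonic frequencies from there; a gap is called only where it is larger than 1.0 kcal/mol; the level B3LYP-D3(BJ)/def2-SVP and the gas phase hold for every barrier here; the two barriers have one kind of zero: the separated molecules; for the free energies every molecule counts as an ideal gas at 1 atm and 298.15 K; at the saddle point the two molecules move as one: of two molecules' translation and rotation only one molecule's is left, and the free energy counts that loss where the electronic energy does not. In electronic energy one finds a barrier of 12.4 kcal/mol for the 3-furyl member and of 12.6 kcal/mol for the (methoxycarbonyl)methyl member; at 0.2 kcal/mol apart the two are too close to call. In free energy the barrier is 24.5 kcal/mol for the 3-furyl member and 26.1 kcal/mol for the (methoxycarbonyl)methyl member; the 3-furyl member's is the lower by 1.6 kcal/mol. The change from electronic energy to free energy moves the 3-furyl member's barrier by +12.1 kcal/mol and the (methoxycarbonyl)methyl member's by +13.5 kcal/mol; taken as the (methoxycarbonyl)methyl member's barrier less the 3-furyl member's, the gap is +0.2 kcal/mol in electronic energy and +1.6 kcal/mol in free energy, a move of 1.4 kcal/mol. Across 420 counted pairs of 327 reactions in this class, the same change of the kind of energy moves a barrier by 12.5 kcal/mol in the median and a pair's gap by 0.5 kcal/mol, sizes without sign; eight of ten gaps move by 1.0 kcal/mol or less; where the gap is called in electronic energy, in 226 pairs, the order holds in free energy in 165, turns in 3 and is too close to call in 58; this pair is one of those counted. When a further pair of the class is taken up, what the gap is in electronic energy serves as the estimate in free energy, and 1.0 kcal/mol is what eight of ten keep within; against a gap's 0.5 kcal/mol, a barrier's own median move is 12.5 kcal/mol: twice as much or more; the 1.0 kcal/mol comes from the spread of the gaps' moves and holds nothing of the error of the harmonic treatment. Here the gap moves by 1.4 kcal/mol and so lies beyond the 1.0 kcal/mol that eight of ten keep; the order of the two is too close to call in electronic energy and called in free energy, with the 3-furyl member the lower.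

How often such an estimate holds was counted on some computed cases of the class; for further cases it may hold less often.

The electronic barriers are better taken from ωB97M-V/def2-TZVP, which on the same geometries gives 19.1 kcal/mol for the 3-furyl member and 19.7 kcal/mol for the (methoxycarbonyl)methyl member.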